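`Cl[C:3]#[N+:8][N-:1]c1ccccc1.Brc1ccc([C:9]#[CH:6])cc1`

Chlorine sits on C3 of `Cl[C:3]#[N+:8][N-:1]c1ccccc1`, a phenyl ring sits on N1, and N8 stands between them, with a formal plus charge on N8 and a formal minus charge on N1. The other molecule, `Brc1ccc([C:9]#[CH:6])cc1`, is an alkyne: a para-bromophenyl ring sits on C9 and a hydrogen on the terminal carbon C6.

What stands on the product side? One molecule, `Cl[c:3]1[n:8][n:1](-c2ccccc2)[c:9](-c2ccc(Br)cc2)[cH:6]1`, in which a five-membered ring holds C3, N8, N1, C9 and C6.

As drawn, from left to right, this step is a 1,3-dipolar cycloaddition of a nitrile imine to an alkyne.

Which bonds are new? Two: C3-C6 and N1-C9. Each joins one end of the three-atom chain to one carbon of the alkyne.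

Which bonds are gone? None outright, as drawn: every pair of atoms bonded on the left is still bonded on the right. What differs is the drawn multiplicity. C3-N8 and C6-C9 are triple bonds on the left, and in a drawing of the ring with localised bonds each of them is a double bond. The formal charges on N8 and N1 are absent from the product.

Which groups become neighbours? C3-C6 links the carbon bearing chlorine to the carbon bearing hydrogen. N1-C9 links the nitrogen bearing the phenyl ring to the carbon bearing the para-bromophenyl ring, and these two rings stand on neighbouring atoms of the new ring.

Both reaction energies are differences between the separate, relaxed molecules of the two sides, product side less reactant side; the geometries, the harmonic frequencies and the energies all come from one level, B3LYP-D3(BJ)/def2-SVP in the gas phase; the class is one in which two molecules become one; free energies are for ideal gases at 298.15 K, each species at 1 atm.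

This step's reaction energy is -111.7 kcal/mol in electronic energy and -92.5 kcal/mol in free energy: a correction of +19.2 kcal/mol.

Two molecules end as one, so free motion has turned into vibration: the entropy term alone comes to +15.1 kcal/mol; zero-point energy and thermal enthalpy make up the other +4.1 kcal/mol of the correction.

Across all classes, over 22,021 computed steps in which two molecules become one (none larger than 28 non-hydrogen atoms), the corrections have their median at +18.1 kcal/mol; +16.1 kcal/mol to +19.7 kcal/mol holds four in five; for a step whose class is not counted, that gives: electronic reaction energy plus 18.1 kcal/mol, margin 2.0 kcal/mol. That count is mostly of cycloadditions, though, and a whole class of any kind can lie outside its margin, often at about 15 kcal/mol.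

In this one class 384 steps are counted: median correction +20.0 kcal/mol, four fifths of them between +18.5 kcal/mol and +21.5 kcal/mol; this step lies inside that range.

The class's rule gives a further step's reaction energy in free energy as its electronic reaction energy plus 20.0 kcal/mol, give or take 1.5 kcal/mol, as far as that range reaches from the median; it is the correction's spread that the margin measures: how accurate the reaction energy is at this level is another matter.

On this step, by the count of molecules alone, -111.7 kcal/mol plus 18.1 kcal/mol gives -93.6 kcal/mol, 1.1 kcal/mol from the computed -92.5 kcal/mol: inside the count's margin of 2.0 kcal/mol.

Worked with the class's median, -111.7 kcal/mol plus 20.0 kcal/mol comes to -91.7 kcal/mol, 0.8 kcal/mol from the computed -92.5 kcal/mol, inside the class's margin of 1.5 kcal/mol; the nearer estimate is the class's.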